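`Cl[C:6]([CH:10]=[C:5]=[O:9])=[O:8].CCOC[CH:3]=[O:4]>>CCOC[C@@H:3]1[O:8][C:6](Cl)=[CH:10][C:5](=[O:9])[O:4]1`

`C[C:6](=[O:8])[CH:10]=[C:5]=[O:9].CCOC[CH:3]=[O:4]>>CCOC[C@H:3]1[O:8][C:6](C)=[CH:10][C:5](=[O:9])[O:4]1`

The two reactions shown share their class: either one, taken from left to right as drawn, is a [4+2] cycloaddition of an alpha-oxoketene with a carbonyl compound to a 1,3-dioxin-4-one.

The single change between the two structures is the group on C6: the chloro member carries a chlorine atom there, the methyl member a methyl group. On the left-hand side of each reaction stand two molecules. One is the alpha-oxoketene, in which C6 is double-bonded to O8 and singly bonded to C10, and C10 belongs to the ketene unit C10, C5, O9. The other, identical in both members, is an aldehyde with its carbonyl between C3 and O4 and an ethoxymethyl chain on C3. On the right-hand side of each stands one molecule, a six-membered ring that holds two oxygen atoms. Two bonds are new there: O8-C3 forms and C5-O4 forms, and these close the ring. No bond is lost outright. C3-O4, O8-C6 and C10-C5 each drops to a single bond, and C6-C10 rises to a double bond. The changed group sits on C6 on both sides, an atom whose bonds change: on the left-hand side it is on the carbonyl carbon, on the right-hand side on the ring carbon between O8 and C10.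

The four numbers rest on the structures optimised at B3LYP-D3(BJ)/def2-SVP; only the level changes; the reaction energies stay electronic and in the gas phase; a reaction energy is, for both members, the difference between the separate, relaxed molecules of the two sides, left-hand side subtracted from right-hand side; which member has the lower, that is the more negative, reaction energy is said only for differences above 1.0 kcal/mol.

The chloro member's reaction energy at B3LYP/def2-SVP amounts to -16.0 kcal/mol, the methyl member's to -30.0 kcal/mol: the methyl member is lower in reaction energy by 14.0 kcal/mol.

At B3LYP-D3(BJ)/def2-SVP the reaction energy of the chloro member is -22.0 kcal/mol and that of the methyl member -35.5 kcal/mol; the two differ by 13.5 kcal/mol, with the methyl member the lower.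

On paper, the methyl member's reaction forwards and the chloro member's backwards add up to an exchange, whose energy is the methyl member's reaction energy less the chloro member's.

On going from B3LYP/def2-SVP to B3LYP-D3(BJ)/def2-SVP the reaction energy of the chloro member shifts by -6.0 kcal/mol, the one of the methyl member by -5.5 kcal/mol; the difference between the two changes by 0.5 kcal/mol, from -14.0 kcal/mol to -13.5 kcal/mol.

From 468 reactions of this class 824 pairs were formed and counted: by size, reaction energies shift by 5.6 kcal/mol in the median and differences change by 0.5 kcal/mol; eight in ten differences change by no more than 1.1 kcal/mol; for the 568 pairs that can be ranked at B3LYP/def2-SVP, the ranking at B3LYP-D3(BJ)/def2-SVP is the same in 499, reversed in 1 and too close to call in 68; this pair is part of that count.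

If a further pair from the class is to be judged, the difference at B3LYP/def2-SVP is kept as the estimate at B3LYP-D3(BJ)/def2-SVP, with 1.1 kcal/mol either way covering eight cases out of ten; of the 568 ranked pairs the ranking survives in 499; the 0.5 kcal/mol of a difference compares with 5.6 kcal/mol for a reaction energy on its own: at least double; whether either level is right in itself, these counts do not say.

This pair: a change of 0.5 kcal/mol in the difference, within the 1.1 kcal/mol that covers eight pairs in ten; the ranking is the same both times: the methyl member lies lower at B3LYP/def2-SVP and at B3LYP-D3(BJ)/def2-SVP.

How often such an estimate holds was counted on some computed cases of the class; for further cases it may hold less often.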